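Both paths start from the same two molecules. One is `c1ccc([C:9]#[N+:8][CH2-:3])cc1`, a chain of three atoms in which C9 carries the phenyl group, N8 stands in the middle and C3 is a methylene end. The other is the alkyne `CC(C)[C:5]#[CH:6]`, whose triple bond joins C5, the carbon with the isopropyl group, to C6, the carbon with a single hydrogen. Each end of the chain can bond to either end of the triple bond, and that gives the fork.

On the substituted carbon at unsubstituted carbon path, C9 bonds to C6 and C3 bonds to C5, as drawn in `c1ccc([C:9]#[N+:8][CH2-:3])cc1.CC(C)[C:5]#[CH:6]>>CC(C)[C:5]1=[CH:6][C:9](c2ccccc2)=[N:8][CH2:3]1`. On the substituted carbon at substituted carbon path the pairing is crossed, with C9 bonding to C5 and C3 bonding to C6, as drawn in `c1ccc([C:9]#[N+:8][CH2-:3])cc1.CC(C)[C:5]#[CH:6]>>CC(C)[C:5]1=[CH:6][CH2:3][N:8]=[C:9]1c1ccccc1`. Two bonds form on each path, and the same atoms are used on both.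

The products are `CC(C)[C:5]1=[CH:6][C:9](c2ccccc2)=[N:8][CH2:3]1` and `CC(C)[C:5]1=[CH:6][CH2:3][N:8]=[C:9]1c1ccccc1`, and each is a five-membered ring. The isopropyl group sits next to the ring methylene in the one, and next to the ring carbon with the phenyl group in the other. In both rings C5 and C6 are joined by a double bond, where the alkyne has a triple bond, and the N8-C9 triple bond of the chain has likewise become a double bond.

Three things are open. How far have the two new bonds come at each transition state? Does one bond of a pair have a lead over the other? And how high is the barrier on each path?

How far a bond has come is a matter of distance and of bond order, and by bond order is meant the Wiberg bond order in the IAO basis, at B3LYP-D3(BJ)/def2-SVP. Take the pairing in which the phenyl-bearing C9 meets the hydrogen-bearing C6, while the methylene carbon C3 meets C5. The optimised structure has C9-C6 at 2.45 Å and C3-C5 at 2.51 Å at the transition state of the substituted carbon at unsubstituted carbon path. Which of these two bonds has come further? In the calculation, C3-C5 and C9-C6 are about equally far along at the transition state of the substituted carbon at unsubstituted carbon path.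

Now exchange the partners, so that C9 meets C5, the carbon with the isopropyl group, and C3 meets C6. The saddle point of this pairing has C9-C5 at 2.50 Å and C3-C6 at 2.43 Å at the transition state of the substituted carbon at substituted carbon path. The same question applies to this pair of bonds, and the computed answer is that C3-C6 and C9-C5 are about equally far along at the transition state of the substituted carbon at substituted carbon path.

That leaves the heights of the two barriers. Energies are given in electronic energy at ωB97M-V/def2-TZVP//B3LYP-D3(BJ)/def2-SVP in the gas phase and a barrier is counted from the separated molecules, unless something else is named. Setting the two saddle points side by side, the calculation finds that from the substituted carbon at substituted carbon path to the substituted carbon at unsubstituted carbon path the barrier in electronic energy above the separated molecules at ωB97M-V/def2-TZVP//B3LYP-D3(BJ)/def2-SVP in the gas phase goes up by 1.4 kcal/mol, from 8.5 kcal/mol to 9.9 kcal/mol. Between the two pairings, the substituted carbon at substituted carbon path is favoured over the substituted carbon at unsubstituted carbon path, of the paths computed.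

What sets the two transition states apart? Taken as whole structures, the two paths are about the same in the mean share of their change in bond order that the two forming bonds have made and the synchronicity, all at the transition state. Where along the reaction coordinate do the two saddle points stand? On this point, the transition state is early in both paths.

The two rings at the far end of the paths carry their substituents in different places, and so the next question concerns the products. Setting each ring against the starting molecules, the reaction energy in electronic energy between the separate, relaxed molecules of the two sides at ωB97M-V/def2-TZVP//B3LYP-D3(BJ)/def2-SVP in the gas phase on the substituted carbon at unsubstituted carbon path, -96.2 kcal/mol, is lower than that on the substituted carbon at substituted carbon path, -94.0 kcal/mol.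

The barriers also come as a second computed pair, and the barrier in electronic energy above the separated molecules at B3LYP-D3(BJ)/def2-SVP in the gas phase on the substituted carbon at unsubstituted carbon path, 7.0 kcal/mol, is higher than that on the substituted carbon at substituted carbon path, 5.8 kcal/mol.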